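Both paths start from the same two molecules, the diazo compound `COC(=O)[C:1](C#N)=[N+:4]=[N-:2]` and the alkyne `COC[C:8]#[CH:7]`, and both end in a five-membered ring built from C1, N4 and N2 of the diazo compound and C7 and C8 of the alkyne. In the diazo compound, C1 carries the cyano group and the ester group and is joined to the chain of N4 and N2, where N4 bears the positive formal charge and N2 the negative one. In the alkyne, the triple bond runs between C8, which carries the methoxymethyl group, and C7, which carries a hydrogen. Each path has two bonds that form, one at C1 and one at N2. In each path C1-N4 drops to a single bond and C7-C8 drops to a double bond, and C1 ends up as a ring carbon that holds both the cyano group and the ester group. Each path is a single step, and at its transition state the reacting atoms form a ring of five atoms, with the ester carbonyl group s-trans to the C1-N4 bond.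

The paths part over which alkyne carbon meets which end of the diazo chain. In the substituted carbon at nitrogen path, `COC(=O)[C:1](C#N)=[N+:4]=[N-:2].COC[C:8]#[CH:7]>>COC[C:8]1=[CH:7][C@:1](C#N)(C(=O)OC)[N:4]=[N:2]1`, C1-C7 and N2-C8 form. The substituted carbon C8 is then bonded to N2, and the product is `COCC1=C[C@](C#N)(C(=O)OC)N=N1`. In the substituted carbon at carbon path, `COC(=O)[C:1](C#N)=[N+:4]=[N-:2].COC[C:8]#[CH:7]>>COC[C:8]1=[CH:7][N:2]=[N:4][C@:1]1(C#N)C(=O)OC`, C1-C8 and N2-C7 form. Here C8 is bonded to C1, and the product is `COCC1=CN=N[C@]1(C#N)C(=O)OC`. The two products are isomers with the same ring atoms, and they differ in the place of the methoxymethyl group. Three questions stand open. How far have the new bonds come at each transition state? What barrier does each path have? And in what do the two transition states differ?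

The bond orders are of Wiberg's kind, in the IAO basis, at B3LYP-D3(BJ)/def2-SVP. Along the substituted carbon at nitrogen path, C1-C7 has made 30% of its change in bond order at the transition state of the substituted carbon at nitrogen path, and N2-C8 has made 29% of its change in bond order. Taking this pair of bonds as a whole, on average the two forming bonds stand at 29% of their change in bond order. The other path closes its ring through a different pair: C1-C8 has made 27% of its change in bond order at the transition state of the substituted carbon at carbon path, and N2-C7 has made 33% of its change in bond order. For this pair, on average the two forming bonds stand at 30% of their change in bond order.

The next question concerns the height of each barrier. Energies are given in electronic energy at ωB97M-V/def2-TZVP//B3LYP-D3(BJ)/def2-SVP in the gas phase, unless something else is named, and a barrier is counted from the separated molecules. In the calculation, the barrier in electronic energy above the separated molecules at ωB97M-V/def2-TZVP//B3LYP-D3(BJ)/def2-SVP in the gas phase on the substituted carbon at nitrogen path, 20.1 kcal/mol, and that on the substituted carbon at carbon path, 20.6 kcal/mol, are about the same. Set side by side, the barrier in electronic energy above the separated molecules at ωB97M-V/def2-TZVP//B3LYP-D3(BJ)/def2-SVP in the gas phase of the substituted carbon at carbon path and that of the substituted carbon at nitrogen path lie 0.5 kcal/mol apart, which counts as about the same. On this comparison, the substituted carbon at nitrogen path and the substituted carbon at carbon path lie too close to name a winner.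

What of the transition states themselves? On the share of bond change reached, the mean share of their change in bond order that the two forming bonds have made at the transition state of the substituted carbon at nitrogen path, 29%, and that at the transition state of the substituted carbon at carbon path, 30%, are about the same. As for their place along the reaction coordinate, the transition state is early in both paths. Another measure takes the two new bonds of a path as a pair, the synchronicity: the synchronicity at the transition state of the substituted carbon at nitrogen path, 0.98, is larger than that at the transition state of the substituted carbon at carbon path, 0.91. The two ring products can be set side by side as well, and the reaction energy in electronic energy between the separate, relaxed molecules of the two sides at ωB97M-V/def2-TZVP//B3LYP-D3(BJ)/def2-SVP in the gas phase on the substituted carbon at nitrogen path, -43.5 kcal/mol, and that on the substituted carbon at carbon path, -44.0 kcal/mol, are about the same. A second reading of the two barriers comes from the method of the geometries, where the barrier in electronic energy above the separated molecules at B3LYP-D3(BJ)/def2-SVP in the gas phase on the substituted carbon at nitrogen path, 15.0 kcal/mol, and that on the substituted carbon at carbon path, 14.5 kcal/mol, are about the same.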